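If the cyclopentyl group on this ketone is swapped for a 1,3-dioxolan-2-yl group, what happens to the transfer of hydrogen from methanol?

Let us begin with what the drawing tells us. The first ketone, `[O:8]=[C:4](C(F)F)C1CCCC1`, has a difluoromethyl group and a cyclopentyl group on its carbonyl carbon C4. The second, `[O:8]=[C:4](C(F)F)C1OCCO1`, keeps the difluoromethyl group and has a 1,3-dioxolan-2-yl group on C4 in the place of the cyclopentyl group. That new group is a five-membered ring holding two oxygens, and it is attached through the ring carbon between them. The partner in both reactions is methanol, `CO`. For the cyclopentyl member the whole reaction is drawn as `[CH3:6][OH:7].FC(F)[C:4](C1CCCC1)=[O:8]>>[CH2:6]=[O:7].FC(F)[C@@H:4](C1CCCC1)[OH:8]`.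

Follow the labels. H6 leaves C6 and arrives on C4, while H7 leaves O7 and arrives on O8. So H6-C4 and H7-O8 form, and H6-C6 and O7-H7 break. C6-O7 rises to a double bond, C4-O8 drops to a single bond, and the products are formaldehyde and a secondary alcohol. The group that differs sits directly on C4, one of the atoms that forms a new bond.

What would one expect from these structures alone? The forecaster reasoned that the cyclopentyl group would push electron density toward the carbonyl and make C4 a less eager acceptor. It reasoned that the two oxygens on the attaching carbon of the 1,3-dioxolan-2-yl group would withdraw electrons through the bonds. That should leave C4 more electrophilic. The forecaster concluded that the 1,3-dioxolan-2-yl member should have the lower barrier, and it guessed a size for the gap between the two barriers.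

Energies are given in electronic energy at ωB97M-V/def2-TZVP//B3LYP-D3(BJ)/def2-SVP in the gas phase, unless something else is named, and a barrier is counted from the separated molecules. The blind forecast that the 1,3-dioxolan-2-yl member would have the lower barrier holds: the barrier in electronic energy above the separated molecules at ωB97M-V/def2-TZVP//B3LYP-D3(BJ)/def2-SVP in the gas phase for the 1,3-dioxolan-2-yl member, 23.3 kcal/mol, is lower than that for the cyclopentyl member, 29.8 kcal/mol. On the size of the gap, the blind forecast of 3.0 kcal/mol for the gap by which the 1,3-dioxolan-2-yl member would lie below the other, both barriers taken in electronic energy above the separated molecules at ωB97M-V/def2-TZVP//B3LYP-D3(BJ)/def2-SVP in the gas phase, came out 3.5 kcal/mol too small. From one member to the other, the barrier in electronic energy above the separated molecules at ωB97M-V/def2-TZVP//B3LYP-D3(BJ)/def2-SVP in the gas phase of the 1,3-dioxolan-2-yl member lies 6.5 kcal/mol below that of the cyclopentyl member.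

Now look at the two transition states one bond at a time. By bond order is meant the Wiberg bond order in the IAO basis, at B3LYP-D3(BJ)/def2-SVP. The changed group stands on C4. The bond to ask about now is H6-C4, and with it H7-O8 and H6-C6. The two members are about the same in the mean share of their change in bond order that the four forming and breaking bonds have made, the share of its change in bond order that H6-C4 has made, the share of its change in bond order that H7-O8 has made, the share of its change in bond order that H6-C6 has made and the synchronicity, all at the transition state. The bond left over is O7-H7, on the methanol side. The share of its change in bond order that O7-H7 has made at the transition state of the cyclopentyl member, 52%, is larger than that at the transition state of the 1,3-dioxolan-2-yl member, 46%.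

How do the bonds stand against one another inside each member? H6-C4, H7-O8, H6-C6 and O7-H7 are about equally far along at the transition state of the cyclopentyl member, and H6-C4, H7-O8 and H6-C6 are about equally far along at the transition state of the 1,3-dioxolan-2-yl member. And where does each transition state lie on the path? The transition state is central in both members.

Where does the step end? The reaction energy in electronic energy between the separate, relaxed molecules of the two sides at ωB97M-V/def2-TZVP//B3LYP-D3(BJ)/def2-SVP in the gas phase for the 1,3-dioxolan-2-yl member, -4.9 kcal/mol, is lower than that for the cyclopentyl member, 3.1 kcal/mol. One last pair of barriers stands beside the ones we began with: the barrier in electronic energy above the separated molecules at B3LYP-D3(BJ)/def2-SVP in the gas phase for the 1,3-dioxolan-2-yl member, 13.3 kcal/mol, is lower than that for the cyclopentyl member, 20.1 kcal/mol.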